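In the reaction `[CH:9]#[CH:8].c1ccc2c(c1)O[B:3]([Br:6])O2>>c1ccc2c(c1)O[B:3](/[CH:9]=[CH:8]\[Br:6])O2`, the alkyne carbons C9 and C8 each bear one hydrogen and no other group. The alkyne is ethyne, `[CH:9]#[CH:8]`, the unsubstituted parent: its two carbons are joined to each other by a triple bond, and the two ends of the molecule are alike as drawn, so the labels C9 and C8 alone tell them apart. The other molecule is bromocatecholborane, `[Br:6][B:3]1Oc2ccccc2O1`. Its boron atom B3 carries three substituents: the bromine atom Br6 and two oxygen atoms. The molecule contains a five-membered ring fused to a benzene ring, and that five-membered ring is made up of one boron, two oxygens and two carbons shared with the benzene ring. Each oxygen on B3 is thus also bonded to a carbon of the benzene ring. The product is `[Br:6]/[CH:8]=[CH:9]\[B:3]1Oc2ccccc2O1`, a neutral molecule like both reactants. In it, C9 bears B3 and one hydrogen, and C8 bears Br6 and one hydrogen. The drawing places B3 and Br6 on the same side of the carbon-carbon double bond.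

The step drawn here, read from left to right, is a haloboration of an alkyne, boron and the halogen adding to one side over four centres.

Two bonds form in this step, C9-B3 and C8-Br6, and one breaks, B3-Br6. The bromine atom thus leaves boron and ends up on C8, the carbon next to the one that takes up boron. The four atoms B3, Br6, C8 and C9 are the reacting atoms. The bond C9-C8 is drawn as a triple bond in ethyne and as a double bond in the product. Both hydrogens stay on their carbons. The boron atom has three substituents on either side of the arrow, with C9 standing in the place that Br6 held. The two boron-oxygen bonds, the five-membered ring and the benzene ring are drawn alike in reactant and product, and the whole change is confined to the four reacting atoms.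

At B3LYP-D3(BJ)/def2-SVP in the gas phase: electronic energies, counted from the complex of the two partners; a bond's progress is the share made of its change in Wiberg bond order between the path's two ends. The barrier comes to 28.6 kcal/mol, the reaction energy to -23.8 kcal/mol. At the saddle point C9-B3 measures 1.72 Å (bond order 0.63), C8-Br6 measures 2.58 Å (bond order 0.32) and B3-Br6 measures 2.11 Å (bond order 0.78). There the three forming and breaking bonds have come 42% of their way on the mean; in its class, 35 steps computed alike, the median is 41% and eight of ten lie between 36% and 46%: this step lies inside that span. Of these steps the half with a reaction energy of -12.2 kcal/mol or under has its saddle points at a median of 40%, the other half at 43%: in this class the bonds have come less far at the saddle points of the more downhill steps; this step is of the more downhill half. Beside two other classes computed alike, from the most downhill on, each with its median reaction energy and the median of how far the bonds have come at its saddle points: 42 steps of the kind a 1,3-dipolar cycloaddition of a nitrile imine to an imine: -52.4 kcal/mol, 21%; this step's own class, 35 steps: -12.2 kcal/mol, 41%; 113 steps of the kind a loss of dihydrogen from a cyclohexa-1,4-diene to an arene: -2.4 kcal/mol, 48%. On a next step of this step's class allow for 5 points to either side of the class's median: eight of ten or more of its steps lie within that; less far the more downhill that next step is.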